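Question: how high is the barrier for the addition of `C/C=N/C` to `COC(=O)c1ccoc1`, and what does that figure depend on?

Start with the groups on the reacting atoms. In `COC(=O)[c:5]1[cH:8][cH:9]o[cH:2]1` the ester group sits on C5, the ring carbon next to C2, while C2 and C9 are the two carbons bonded to the ring oxygen. In `C/[CH:1]=[N:4]/C` both C1 and N4 carry a methyl group. C2-C1 forms and C9-N4 forms, which gives the bridged bicycle `COC(=O)[C:5]1=[CH:8][C@H:9]2O[C@@H:2]1[C@@H:1](C)[N:4]2C`. C5-C8 rises to a double bond, whereas C2-C5, C8-C9 and C1-N4 each drop to a single bond. At the transition state the reacting atoms form a ring of six atoms, in the endo arrangement.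

The forecaster reasoned that the furan would have to give up the stabilisation of its ring. It reasoned that an imine bearing only alkyl groups would pair weakly with this diene in either direction, so the climb should be costly. The forecaster thought that the double bond of the imine would repay its conversion poorly. It expected the oxygen-bridged product to lie just below the starting molecules.

A convention comes before any energy: unless something else is named, an energy here is an electronic energy at ωB97M-V/def2-TZVP on geometries from B3LYP-D3(BJ)/def2-SVP in the gas phase, and a barrier is counted from the separated molecules. For this saddle point the calculation gives a barrier of 31.7 kcal/mol in electronic energy above the separated molecules at ωB97M-V/def2-TZVP//B3LYP-D3(BJ)/def2-SVP in the gas phase. On the height of the climb, the blind forecast of 30.0 kcal/mol for the barrier in electronic energy above the separated molecules at ωB97M-V/def2-TZVP//B3LYP-D3(BJ)/def2-SVP in the gas phase was 1.7 kcal/mol too low, which counts as a hit. The two sides of the reaction are separated by a -2.6 kcal/mol reaction energy in electronic energy between the separate, relaxed molecules of the two sides at ωB97M-V/def2-TZVP//B3LYP-D3(BJ)/def2-SVP in the gas phase. The blind forecast of -5.0 kcal/mol for the reaction energy in electronic energy between the separate, relaxed molecules of the two sides at ωB97M-V/def2-TZVP//B3LYP-D3(BJ)/def2-SVP in the gas phase was 2.4 kcal/mol too low.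

Now the starting point of the count. With the other zero the same saddle point has a barrier of 35.8 kcal/mol in electronic energy above the complex of the two partners at ωB97M-V/def2-TZVP//B3LYP-D3(BJ)/def2-SVP in the gas phase.

Next the level of theory: keeping the structures of the saddle point and of the minima on both sides as B3LYP-D3(BJ)/def2-SVP gave them, the barrier in electronic energy above the separated molecules in the gas phase is 28.5 kcal/mol at B3LYP-D3(BJ)/def2-SVP, 37.1 kcal/mol at B3LYP/6-31G(d), 34.2 kcal/mol at ωB97X-D/def2-TZVP and 31.7 kcal/mol at ωB97M-V/def2-TZVP. Against the level of the geometry, going from B3LYP-D3(BJ)/def2-SVP to B3LYP/6-31G(d)//B3LYP-D3(BJ)/def2-SVP, in electronic energy in the gas phase, raises the barrier, counted from the separated molecules, by 8.6 kcal/mol. Likewise, going from B3LYP-D3(BJ)/def2-SVP to ωB97X-D/def2-TZVP//B3LYP-D3(BJ)/def2-SVP, in electronic energy in the gas phase, raises the barrier, counted from the separated molecules, by 5.7 kcal/mol.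

The medium is the remaining variable. For toluene, going from the gas phase to the SMD (solvation model based on density) continuum model of toluene at B3LYP-D3(BJ)/def2-SVP, in electronic energy, moves the barrier, counted from the separated molecules, by 0.2 kcal/mol, which counts as about the same. For acetonitrile, going from the gas phase to the SMD (solvation model based on density) continuum model of acetonitrile at B3LYP-D3(BJ)/def2-SVP, in electronic energy, moves the barrier, counted from the separated molecules, by 0.1 kcal/mol, which counts as about the same.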